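Which bonds have to be made and which broken between the named atoms in `Fc1ccccc1-c1cc[n:3]cc1.C[C:1](=[O:5])[O:2][OH:4]>>Fc1ccccc1-c1cc[n+:3]([O-:4])cc1.C[C:1]([OH:5])=[O:2]`? As drawn, from left to right, this step is an oxidation of a pyridine at nitrogen to its N-oxide by a peracid. Two bonds form, N3-O4 and H4-O5, and two break, O4-H4 and O4-O2. Where do you find these atoms? N3 is the nitrogen of the six-membered ring of the pyridine, with two ring carbons as neighbours, no hydrogen and no formal charge. The carbon opposite N3 in that ring carries a phenyl ring, and you find fluorine on a carbon of that phenyl ring next to the junction of the two rings. And the oxidant? It is peracetic acid: C1 bears a methyl group, a double bond to O5 and a single bond to O2, while O2 is bonded to O4, and O4 to H4. What becomes of O4? It passes from O2 to N3, and in the N-oxide you see a formal plus charge on N3 and a formal minus charge on O4. What becomes of H4? It passes from O4 to O5. At C1, you can read two changes off the drawing: C1-O5 drops to a single bond, and O2-C1 rises to a double bond. The second product is acetic acid, with O5 as its hydroxyl oxygen and O2 as its carbonyl oxygen. Barriers are told in electronic energy, at B3LYP-D3(BJ)/def2-SVP; barriers are heights above the separated molecules; no structure was relaxed in a solvent model: each such model acts on the gas-phase geometries as they are. In the gas phase this step's barrier is 12.1 kcal/mol; in a conductor-like polarizable continuum model of toluene it is 9.6 kcal/mol; that makes a shift of -2.5 kcal/mol. Looking at all 57 counted steps of this class, eight of ten shifts lie from -2.8 kcal/mol to -1.7 kcal/mol, around a median of -2.4 kcal/mol; this step, itself counted, lies within that span. When a further step of the class is taken up, its barrier in the gas phase less 2.4 kcal/mol stands for the one in the conductor-like model of toluene, plus or minus 0.7 kcal/mol (so far does the span reach from its median); no error of a continuum model is in that margin, only the spread of the shift. Carried out on this step, the rule gives 12.1 kcal/mol less 2.4 kcal/mol, that is 9.7 kcal/mol; the calculation in the conductor-like model of toluene gives 9.6 kcal/mol; the two lie 0.1 kcal/mol apart, inside the margin; the barrier in the gas phase, left as it is, lies 2.5 kcal/mol from the value computed in the conductor-like model of toluene.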